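Let us write up the bonds that have to change, on the step as drawn: `Fc1cc(F)cc([CH2:8][OH:1])c1.CC/[CH:5]=[N:7]/C>>Fc1cc(F)cc([CH:8]=[O:1])c1.CC[CH2:5][NH:7]C`. H8-C5 and H1-N7 form, while H8-C8 and O1-H1 break. Read from the board, H8 passes from C8 to C5 and H1 passes from O1 to N7. C8-O1 rises to a double bond, and C5-N7 drops to a single bond. The difluorophenyl ring on C8, the ethyl group on C5 and the methyl group on N7 keep their bonds as drawn. As drawn, from left to right, this step is an uncatalysed transfer of two hydrogens from an alcohol to an imine.

We have one set of geometries for this step. The saddle point and the minima on both sides were optimised at B3LYP-D3(BJ)/def2-SVP, and each of the other levels is a single point on those geometries. The level is B3LYP-D3(BJ)/def2-SVP in the gas phase, the energies are given in electronic energy and a barrier is counted from the separated molecules, unless something else is named.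

Three questions go on the board. How high is the saddle point at each level? How far apart do the levels put that barrier? And what energy lies between the two sides of the step?

We take the shifts before the barriers themselves, going one functional after another and, within a functional, one basis set after another. We open with the entry that has the plain B3LYP name. Set against B3LYP-D3(BJ)/def2-SVP, B3LYP/6-31G(d)//B3LYP-D3(BJ)/def2-SVP raises the barrier, counted from the separated molecules, by 8.7 kcal/mol; both barriers are in electronic energy in the gas phase.

Now we turn to the next functional and take its three basis sets in turn. Set against B3LYP-D3(BJ)/def2-SVP, M06-2X/6-31G(d)//B3LYP-D3(BJ)/def2-SVP raises the barrier, counted from the separated molecules, by 7.7 kcal/mol; both barriers are in electronic energy in the gas phase. Moving to its second basis set, set against B3LYP-D3(BJ)/def2-SVP, M06-2X/6-311+G(d,p)//B3LYP-D3(BJ)/def2-SVP raises the barrier, counted from the separated molecules, by 9.7 kcal/mol; both barriers are in electronic energy in the gas phase. With its third, set against B3LYP-D3(BJ)/def2-SVP, M06-2X/def2-TZVP//B3LYP-D3(BJ)/def2-SVP raises the barrier, counted from the separated molecules, by 10.5 kcal/mol; both barriers are in electronic energy in the gas phase.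

One functional remains on our list. Set against B3LYP-D3(BJ)/def2-SVP, ωB97M-V/def2-TZVP//B3LYP-D3(BJ)/def2-SVP raises the barrier, counted from the separated molecules, by 10.1 kcal/mol; both barriers are in electronic energy in the gas phase.

Now for the barriers, in the same order. We begin at the geometry's own level, where the calculation has a 15.9 kcal/mol barrier at B3LYP-D3(BJ)/def2-SVP in the gas phase, in electronic energy, above the separated molecules. Next on the board we write a 24.6 kcal/mol barrier at B3LYP/6-31G(d)//B3LYP-D3(BJ)/def2-SVP in the gas phase, in electronic energy, above the separated molecules. The three basis sets of the next functional then bring a 23.6 kcal/mol barrier at M06-2X/6-31G(d)//B3LYP-D3(BJ)/def2-SVP in the gas phase, in electronic energy, above the separated molecules. After it stands a 25.6 kcal/mol barrier at M06-2X/6-311+G(d,p)//B3LYP-D3(BJ)/def2-SVP in the gas phase, in electronic energy, above the separated molecules. The third entry of that series is a 26.4 kcal/mol barrier at M06-2X/def2-TZVP//B3LYP-D3(BJ)/def2-SVP in the gas phase, in electronic energy, above the separated molecules. The list closes with a 26.0 kcal/mol barrier at ωB97M-V/def2-TZVP//B3LYP-D3(BJ)/def2-SVP in the gas phase, in electronic energy, above the separated molecules.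

That leaves our third question, the two sides of the step, and we keep the same order. The geometry's own level yields a reaction energy of -7.0 kcal/mol at B3LYP-D3(BJ)/def2-SVP in the gas phase, in electronic energy, between the separate, relaxed molecules of the two sides. Beside it we put a reaction energy of -8.0 kcal/mol at B3LYP/6-31G(d)//B3LYP-D3(BJ)/def2-SVP in the gas phase, in electronic energy, between the separate, relaxed molecules of the two sides. The next line carries a reaction energy of -6.3 kcal/mol at M06-2X/6-31G(d)//B3LYP-D3(BJ)/def2-SVP in the gas phase, in electronic energy, between the separate, relaxed molecules of the two sides. Then we write a reaction energy of -3.4 kcal/mol at M06-2X/6-311+G(d,p)//B3LYP-D3(BJ)/def2-SVP in the gas phase, in electronic energy, between the separate, relaxed molecules of the two sides. Below that comes a reaction energy of -3.3 kcal/mol at M06-2X/def2-TZVP//B3LYP-D3(BJ)/def2-SVP in the gas phase, in electronic energy, between the separate, relaxed molecules of the two sides. Our final entry is a reaction energy of -4.4 kcal/mol at ωB97M-V/def2-TZVP//B3LYP-D3(BJ)/def2-SVP in the gas phase, in electronic energy, between the separate, relaxed molecules of the two sides.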